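Two carbon-carbon bonds have to be made in `C/[N+:8]([CH2-:6])=[CH:3]/c1ccc([N+](=O)[O-])cc1.Cl[C:4]#[CH:5]>>C[N:8]1[CH2:6][C:4](Cl)=[CH:5][C@H:3]1c1ccc([N+](=O)[O-])cc1`: C3-C5 and C6-C4. As drawn, nothing has to be broken. C3 and C6 both sit on N8 in `C/[N+:8]([CH2-:6])=[CH:3]/c1ccc([N+](=O)[O-])cc1`; C3 carries the nitrophenyl ring, C6 is a bare methylene end, and N8 keeps its own methyl group. The two alkyne carbons, C4 and C5, bridge C3 and C6. C5-C4 is a triple bond in the alkyne and a double bond in the product, and C3-N8 goes from a double bond to a single bond. The product `CN1CC(Cl)=C[C@H]1c1ccc([N+](=O)[O-])cc1` has a five-membered ring.

In the chloro member the alkyne is `[CH:5]#[C:4]Cl`, and in the methyl member it is `[CH:5]#[C:4]C`. Nothing changes on the nitrogen component. The one group that differs stands on C4, an atom that gains a bond, to C6. What does trading methyl for chlorine on that carbon do to the barrier? Does it touch the new bond at C4, the new bond at C5, or both? And where does the step end in each case?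

A word on the numbers: unless the sentence names something else, read every energy as electronic energy at ωB97M-V/def2-TZVP on geometries from B3LYP-D3(BJ)/def2-SVP in the gas phase and every barrier as measured from the separated molecules. On the barrier itself, going from the methyl member to the chloro member lowers the barrier in electronic energy above the separated molecules at ωB97M-V/def2-TZVP//B3LYP-D3(BJ)/def2-SVP in the gas phase by 2.1 kcal/mol, from 4.4 kcal/mol to 2.3 kcal/mol.

Now the two transition states, side by side and bond by bond. For reading them, bond orders are Wiberg bond orders in the IAO basis, at B3LYP-D3(BJ)/def2-SVP. The group stands on C4. The bond to ask about next is C6-C4, along with how far each new bond has come. Set next to each other, the two members are about the same in the C6-C4 distance, the share of its change in bond order that C3-C5 has made and the share of its change in bond order that C6-C4 has made, all at the transition state.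

Then comes the other new bond, C3-C5, at the alkyne carbon that bears hydrogen. In the calculation, C3-C5 at the transition state of the chloro member, 2.60 Å, is longer than that bond at the transition state of the methyl member, 2.46 Å.

How do the two distances stand within each member? For the methyl structure, C6-C4 at the transition state of the methyl member, 2.35 Å, is shorter than C3-C5, 2.46 Å, and C6-C4 and C3-C5 are about equally far along at the transition state of the methyl member. For the chloro structure, C3-C5 at the transition state of the chloro member, 2.60 Å, is longer than C6-C4, 2.38 Å. As for where these saddle points sit on the path, the transition state is early in both members.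

For the closed rings, the reaction energy in electronic energy between the separate, relaxed molecules of the two sides at ωB97M-V/def2-TZVP//B3LYP-D3(BJ)/def2-SVP in the gas phase for the chloro member, -90.7 kcal/mol, is lower than that for the methyl member, -82.5 kcal/mol. A second reading of the barriers comes from the method behind the geometries: the barrier in electronic energy above the separated molecules at B3LYP-D3(BJ)/def2-SVP in the gas phase for the chloro member, 0.6 kcal/mol, is lower than that for the methyl member, 2.9 kcal/mol.

And the C3-C5 distance at the transition state, does it go along with the barrier in this pair?

In this pair the lower barrier in electronic energy above the separated molecules at ωB97M-V/def2-TZVP//B3LYP-D3(BJ)/def2-SVP in the gas phase goes with the longer C3-C5 distance at the transition state.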